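`c1ccc([C:4]#[N+:2][CH2-:5])cc1.C=[C:8]=[CH2:3]`

Notes to self on this step, so I can rebuild it from the drawings alone.

One reactant has a phenyl ring directly on C4, and C4 is triple-bonded to N2. N2 carries the formal plus charge and has C5 next to it, a methylene end with the formal minus charge. So the chain reads phenyl, C4, N2, C5, with both labelled carbons sitting on N2. The other reactant is a chain of three carbons joined by two double bonds: C8 in the middle, C3 as a methylene end, and on the other side of C8 a methylene without a label. C8 bears no hydrogen.

Written out, the step is `c1ccc([C:4]#[N+:2][CH2-:5])cc1.C=[C:8]=[CH2:3]>>C=[C:8]1[C:4](c2ccccc2)=[N:2][CH2:5][CH2:3]1`.

As drawn, from left to right, this step is a 1,3-dipolar cycloaddition of a nitrile ylide to an alkene.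

Reading across the arrow: C4-C8 forms and C5-C3 forms, so two new bonds join the two reactants. C5-C3 links two methylene carbons, and C4-C8 links the carbon bearing the phenyl ring to the middle carbon of the chain. C8-C3 drops to a single bond, while the unlabelled methylene stays double-bonded to C8, outside the ring. N2 ends up double-bonded to C4, which keeps its phenyl ring, and both formal charges are gone. The product as drawn holds a five-membered ring with one nitrogen in it. Around that ring the atoms run C8, C4, N2, C5, C3 and back to C8.

Conventions, for when I reread this: by bond order is meant the Wiberg bond order in the IAO basis, by charge the IAO charge. Also, what follows is electronic energy at B3LYP-D3(BJ)/def2-SVP in the gas phase, with each barrier counted from the complex of the two partners, wherever nothing else is named.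

The path has a single stage.

The pairs to watch are C4 with C8 and C5 with C3. Once 1% of the stretch of the path in which the bonds change lies behind, the electronic energy at B3LYP-D3(BJ)/def2-SVP in the gas phase has come to 6.5 kcal/mol above the complex of the two partners; C4-C8 measures 2.72 Å (bond order 0.06), C5-C3 measures 2.94 Å (0.05).

Where does the transition state lie on this path? The transition state lies at 31% of the stretch of the path in which the bonds change.

And how far have the two forming bonds come there in bond order? The two forming bonds have made 21% of their change in bond order at the transition state, on average: by that measure (under 40% early, over 60% late) it is early; where it lies on the way, in per cent of the stretch, is another measure.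

How high does it stand in energy? The climb to it comes out as a barrier of 10.1 kcal/mol at B3LYP-D3(BJ)/def2-SVP in the gas phase, in electronic energy, above the complex of the two partners. Beside that, the calculation gives a barrier of 12.1 kcal/mol at ωB97M-V/def2-TZVP//B3LYP-D3(BJ)/def2-SVP in the gas phase, in electronic energy, above the complex of the two partners.

Back to the pairs C4-C8 and C5-C3. Once 98% of the stretch of the path in which the bonds change lies behind, the electronic energy at B3LYP-D3(BJ)/def2-SVP in the gas phase has come to 62.1 kcal/mol below the complex of the two partners; C4-C8 measures 1.63 Å (bond order 0.97), C5-C3 measures 1.74 Å (0.94). The point at 98% of that stretch is not the path's end: its energy stands 16.7 kcal/mol above the minimum at the product end of the path. Across the whole path comes a reaction energy of -78.8 kcal/mol at B3LYP-D3(BJ)/def2-SVP in the gas phase, in electronic energy, between the minima at the two ends of the path.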